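What is attached to the atoms that react in this step? Read it off the drawing: `CC(=O)N[C:1](CCC/[CH:8]=[CH:3]/[CH:2]=[CH2:5])=[CH2:4]>>CC(=O)N[C@:1]12CCC[C@H:8]1[CH:3]=[CH:2][CH2:5][CH2:4]2`. As drawn, from left to right, this step is an intramolecular Diels-Alder reaction. C1 carries the nitrogen of an acetylamino group, and that nitrogen also holds one hydrogen. C1 is double-bonded to C4, a methylene end. C5 is a second methylene end, double-bonded to C2. C2 and C3 each hold one hydrogen and are joined by a single bond, and C3 is double-bonded to C8. C8 holds one hydrogen and a chain of three methylene groups that runs across to C1. The reactant is an open chain with no ring in it. The product has two fused rings: a six-membered ring of C1, C4, C5, C2, C3 and C8 shares the C1-C8 bond with a five-membered ring of C1, C8 and the three methylene carbons. Two bonds form, C5-C4 and C8-C1, and none breaks. C1-C4 drops to a single bond, C5-C2 drops to a single bond and C3-C8 drops to a single bond, while C2-C3 rises to a double bond. In the product, C1 holds the nitrogen and no hydrogen, and C8 holds one hydrogen.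

Both levels are run on one set of geometries, from B3LYP-D3(BJ)/def2-SVP; a reaction energy is the difference between the reactant and the product, each at its lowest located minimum; all energies are electronic energies in the gas phase. The reaction energy of this step is -32.6 kcal/mol at B3LYP-D3(BJ)/def2-SVP, -27.4 kcal/mol at B3LYP-D3(BJ)/def2-TZVP: the reaction energy shifts by +5.2 kcal/mol. Among the 360 steps counted for this class, the same change of level shifts the reaction energy by +6.1 kcal/mol in the median, by +5.0 kcal/mol to +7.9 kcal/mol in eight of ten; this step, one of those counted, lies inside that span. For a further step in this class, the estimate of the reaction energy at B3LYP-D3(BJ)/def2-TZVP is the value at B3LYP-D3(BJ)/def2-SVP plus 6.1 kcal/mol, usually to within 1.8 kcal/mol, as far as that span reaches from the median; such a margin covers the move from one level to the other and says nothing of the error left at the second. Worked on this step, -32.6 kcal/mol plus 6.1 kcal/mol makes -26.5 kcal/mol; at B3LYP-D3(BJ)/def2-TZVP the calculation gives -27.4 kcal/mol, 0.9 kcal/mol away, inside the margin.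

How often such an estimate holds was counted on some computed cases of the class; for further cases it may hold less often.

B3LYP-D3(BJ)/def2-TZVP puts this step's reaction energy too high: on the same geometries ωB97M-V/def2-TZVP gives -37.9 kcal/mol.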